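The cyano member: `C[C:5]([CH3:3])=[CH:9][CH-:2][N+:4]#[C:10]C#N>>C[C:5](=[CH2:3])/[CH:9]=[CH:2]\[N:4]=[CH:10]\C#N`. The 4-cyanophenyl member: `C[C:5]([CH3:3])=[CH:9][CH-:2][N+:4]#[C:10]c1ccc(C#N)cc1>>C[C:5](=[CH2:3])/[CH:9]=[CH:2]\[N:4]=[CH:10]\c1ccc(C#N)cc1`. As drawn, from left to right, either reaction is a [1,6] shift of hydrogen from a methyl group, cis to the dipole on the far carbon of the vinyl group, to the nitrile carbon of a C-vinyl nitrile ylide, giving a 2-azatriene.

What stays the same in both reactions is the reacting chain and its labels. In each starting ylide, C5 carries two methyl groups, one of which is the C3 methyl group that holds H3, and C5 is doubly bonded to C9. C9 is joined to C2, the carbon with the formal negative charge, and C2 is joined to N4, the nitrogen with the formal positive charge. N4 is triply bonded to the nitrile carbon C10. The H3-C10 bond forms and the H3-C3 bond breaks. Along the chain between these two ends, C3-C5 rises to a double bond, C5-C9 drops to a single bond and C9-C2 rises to a double bond. The triple bond between nitrogen and the nitrile carbon is drawn as a double bond in the product.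

The one group that differs stands on C10, the atom that gains the new bond to H3. In the cyano member it is a cyano group, bonded to C10 through its carbon. In the 4-cyanophenyl member it is a benzene ring bonded to C10, with a cyano group on the ring carbon opposite that bond.

Each product is a neutral open molecule with the chain C3, C5, C9, C2, N4, C10, in which C3 is a methylene end, C5 keeps its remaining methyl group and C10 bears the former H3 and the varied group.

No lower barrier is named where the two lie within 1.0 kcal/mol; the numbers compared are electronic energies in the gas phase; a barrier means, for both members, the height above the reactant at its lowest located minimum; both levels use one set of geometries, optimised at B3LYP-D3(BJ)/def2-SVP. The barriers at M06-2X/def2-TZVP are 17.0 kcal/mol for the cyano member and 16.5 kcal/mol for the 4-cyanophenyl member; at 0.5 kcal/mol apart the two are too close to call. At ωB97M-V/def2-TZVP, the cyano member has a barrier of 16.2 kcal/mol and the 4-cyanophenyl member one of 15.1 kcal/mol; the 4-cyanophenyl member's is the lower by 1.1 kcal/mol. The change from M06-2X/def2-TZVP to ωB97M-V/def2-TZVP moves the cyano member's barrier by -0.8 kcal/mol and the 4-cyanophenyl member's by -1.4 kcal/mol; the gap between the two, counted as the 4-cyanophenyl member's barrier less the cyano member's, changes from -0.5 kcal/mol to -1.1 kcal/mol, by 0.6 kcal/mol. Among 123 counted pairs that 113 reactions of the class form, a barrier's move has a median size of 0.9 kcal/mol, a gap's move one of 0.1 kcal/mol, and eight of ten gaps move by no more than 0.4 kcal/mol; of the 40 pairs with a called gap at M06-2X/def2-TZVP the order is the same at ωB97M-V/def2-TZVP for 38, the other way round for none and too close to call for 2; this pair is among those counted. Where a further pair of the class comes in, what the gap is at M06-2X/def2-TZVP serves as the estimate at ωB97M-V/def2-TZVP, and eight of ten stay within 0.4 kcal/mol of that; against a gap's 0.1 kcal/mol, a barrier's own median move is 0.9 kcal/mol: twice as much or more; the 0.4 kcal/mol comes from the spread of the gaps' moves and says nothing of the error of either level. Here the gap moves by 0.6 kcal/mol, which is beyond the allowance of 0.4 kcal/mol; at M06-2X/def2-TZVP the two are too close to call; at ωB97M-V/def2-TZVP the 4-cyanophenyl member has the lower barrier.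

How often such an estimate holds was counted on some computed cases of the class; for further cases it may hold less often.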